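What sits on the reacting atoms of this pyrone and this alkyne, which bonds change, and what should I allow for on the barrier?

Start with the groups on and beside the reacting atoms, and read them off the drawing: `CO[c:8]1[cH:1][cH:2][cH:4]c(=O)[o:9]1.CS[C:10]#[CH:5]>>CO[C@:8]12[CH:1]=[CH:2][C@H:4](C(=O)[O:9]1)[C:10](SC)=[CH:5]2`. The step drawn here, read from left to right, is a Diels-Alder reaction of a 2-pyrone with an alkyne.

In the pyrone `CO[c:8]1[cH:1][cH:2][cH:4]c(=O)[o:9]1`, the ring has six atoms: C8, C1, C2, C4, an unlabelled carbonyl carbon and the ring oxygen O9. C8 carries a methoxy group and is bonded to O9, so this reacting carbon bears no hydrogen. C4, the other reacting carbon of the pyrone, carries one hydrogen and stands beside the carbonyl carbon. C1 and C2 lie between these two carbons, each with one hydrogen.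

The alkyne `[CH:5]#[C:10]SC` is terminal. C10 carries a methylthio group, with the sulfur bonded directly to C10, and C5 carries one hydrogen.

Two bonds form: C4-C10 forms and C8-C5 forms. The alkyne carbon with the methylthio group thus joins the pyrone carbon beside the carbonyl, and the alkyne carbon with the hydrogen joins the pyrone carbon with the methoxy group. Within the old ring, C1-C8 drops to a single bond, C4-C2 drops to a single bond, and C2-C1 rises to a double bond. C10-C5 goes from a triple bond to a double bond.

The product is bridged and bicyclic. Its new six-membered carbon ring runs through C8, C1, C2, C4, C10 and C5, and O9 with the carbonyl carbon forms a bridge from C8 to C4. C8 now bears the methoxy group, O9, C1 and C5, while C4 bears one hydrogen, C2, C10 and the carbonyl carbon.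

The geometries come from B3LYP-D3(BJ)/def2-SVP; the barriers, electronic energies in the gas phase, count from the separated molecules. Between B3LYP-D3(BJ)/def2-SVP and B3LYP-D3(BJ)/def2-TZVP this step's barrier moves by +3.4 kcal/mol: from 18.1 kcal/mol to 21.5 kcal/mol. Eight of ten of the 77 steps of its class computed alike show a move between +3.1 kcal/mol and +4.6 kcal/mol, with a median of +3.7 kcal/mol: this step lies inside that span. Add the class's median to a barrier at B3LYP-D3(BJ)/def2-SVP: in eight of ten or more of these steps the sum lay within 0.9 kcal/mol of the barrier at B3LYP-D3(BJ)/def2-TZVP; on a next step of the class allow for as much. This step's own sum, 21.8 kcal/mol, misses its barrier at B3LYP-D3(BJ)/def2-TZVP by 0.3 kcal/mol: within the allowance; without the median added the miss is 3.4 kcal/mol; this step is itself among the 77 steps counted.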